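`C=C/[CH:1]=[N+:4](/C)[O-:8].C[C:6](C(F)(F)F)=[CH2:5]>>C=C[C@@H:1]1[N:4](C)[O:8][C@:6](C)(C(F)(F)F)[CH2:5]1`

`C=C/[CH:1]=[N+:4](/C)[O-:8].CO[C:6](C)=[CH2:5]>>C=C[C@H:1]1[N:4](C)[O:8][C@@:6](C)(OC)[CH2:5]1`

The two reactions drawn here belong to one class: read from left to right, each is a 1,3-dipolar cycloaddition of a nitrone to an alkene.

Same in both: the dipole, an open-chain nitrone with a vinyl group on C1 and a methyl group on N4, the formal plus on N4 and the formal minus on O8. The alkene partner also shares its frame: a terminal methylene, C5, double-bonded to C6, and C6 carries one methyl group. Bond changes, told once for the trifluoromethyl member and the methoxy member alike: C1-C5 forms, O8-C6 forms, C1-N4 drops to a single bond, and C5-C6 drops to a single bond. No bond is drawn as breaking. The vinyl double bond stays as drawn, off to the side of C1. One thing differs: the other group on C6. The trifluoromethyl member has a carbon with three fluorines there, the methoxy member an oxygen bearing a methyl group. The changed group sits directly on a reacting atom, C6, one end of the new O8-C6 bond. Products: in each member a saturated five-membered ring runs C1, N4, O8, C6, C5, with both formal charges gone. N4 keeps its methyl group, C1 its vinyl group, and C6 ends up with four substituents: ring O8, ring C5, methyl and the changed group.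

Which barrier is the lower is said only for gaps over 1.0 kcal/mol; for either member a barrier is the height above the separated molecules; the barriers are given in electronic energy, in the gas phase; one set of geometries, from B3LYP-D3(BJ)/def2-SVP, serves both levels. Each member's transition state is the endo one; the exo paths are not compared here. Endo and exo go by the alkene's methyl group here, and not by its trifluoromethyl or ether group.

The trifluoromethyl member comes to a barrier of 10.2 kcal/mol at B3LYP-D3(BJ)/def2-SVP, the methoxy member to one of 12.9 kcal/mol; the trifluoromethyl member's is the lower by 2.7 kcal/mol.

At B3LYP-D3(BJ)/def2-TZVP the barrier is 17.0 kcal/mol for the trifluoromethyl member and 18.7 kcal/mol for the methoxy member: the trifluoromethyl member has the lower barrier, by 1.7 kcal/mol.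

Going from B3LYP-D3(BJ)/def2-SVP to B3LYP-D3(BJ)/def2-TZVP, the barrier of the trifluoromethyl member moves by +6.8 kcal/mol, that of the methoxy member by +5.8 kcal/mol; the gap between the two, counted as the methoxy member's barrier less the trifluoromethyl member's, changes from +2.7 kcal/mol to +1.7 kcal/mol, by 1.0 kcal/mol.

Among 211 counted pairs that 286 reactions of the class form, the median size of a barrier's move is 5.3 kcal/mol, that of a gap's move 0.4 kcal/mol; 1.0 kcal/mol or less is the move of eight gaps in ten; 136 of the pairs have a gap that is called at B3LYP-D3(BJ)/def2-SVP: at B3LYP-D3(BJ)/def2-TZVP the order is kept in 117 of these, turned round in 2 and too close to call in 17; the count takes in this pair too.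

With a further pair of the class in view, carry the gap over from B3LYP-D3(BJ)/def2-SVP to B3LYP-D3(BJ)/def2-TZVP unchanged and allow 1.0 kcal/mol, which covers eight cases of ten; against a gap's 0.4 kcal/mol, a barrier's own median move is 5.3 kcal/mol: twice as much or more; these numbers are on the change of level alone, not on how true either level is.

This pair's gap moves by 1.0 kcal/mol, within the allowance of 1.0 kcal/mol; the trifluoromethyl member has the lower barrier at B3LYP-D3(BJ)/def2-SVP and at B3LYP-D3(BJ)/def2-TZVP alike: the order holds.

How often such an estimate holds was counted on some computed cases of the class; for further cases it may hold less often.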